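Student: When one saddle point can be quoted as several numbers, how high is the barrier of this step?

Tutor: Start with the drawn partners, `Cl[C:3]#[N+:1][O-:2]` and `CC/[CH:9]=[CH:7]/C=O`. C3 carries the chlorine and is bonded to N1, which in turn is bonded to O2. On the alkene, C7 carries the aldehyde group and C9 carries the ethyl group. As drawn, from left to right, this step is a 1,3-dipolar cycloaddition of a nitrile oxide to an alkene. Two bonds form, C3-C7 and O2-C9, and they close a ring of five atoms in `CC[C@@H:9]1[O:2][N:1]=[C:3](Cl)[C@H:7]1C=O`. C7-C9 drops to a single bond, and C3-N1 drops to a double bond.

The forecaster reasoned that the aldehyde group on C7 should activate the alkene. It also reasoned that the ethyl group on C9 should add some cost as O2 approaches. The forecaster mistakenly judged this regiochemistry to be less than electronically ideal; by polarity it is the matched one, joining the nucleophilic O2 to the electrophilic C9. For the overall energy, the forecaster reasoned that trading two pi bonds for two strong sigma bonds should release energy. It thought the lost conjugation of the aldehyde group should give some of that back. The neighbouring ethyl and aldehyde groups in the ring would also cost energy.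

Now we need a convention for the height. Barriers are counted from the separated molecules; unless something else is named they are given in electronic energy, in the gas phase, at ωB97M-V/def2-TZVP//B3LYP-D3(BJ)/def2-SVP. For this saddle point, the calculation gives a barrier of 7.8 kcal/mol in electronic energy above the separated molecules at ωB97M-V/def2-TZVP//B3LYP-D3(BJ)/def2-SVP in the gas phase. The blind forecast of 12.0 kcal/mol for the barrier in electronic energy above the separated molecules at ωB97M-V/def2-TZVP//B3LYP-D3(BJ)/def2-SVP in the gas phase lies 4.2 kcal/mol over the calculated value. The step as a whole shows a reaction energy in electronic energy between the separate, relaxed molecules of the two sides at ωB97M-V/def2-TZVP//B3LYP-D3(BJ)/def2-SVP in the gas phase that comes to -56.3 kcal/mol. The blind forecast of -45.0 kcal/mol for the reaction energy in electronic energy between the separate, relaxed molecules of the two sides at ωB97M-V/def2-TZVP//B3LYP-D3(BJ)/def2-SVP in the gas phase lies 11.3 kcal/mol over the calculated value.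

Now keep the saddle point and change the kind of energy. Zero-point energy is the vibrational energy that a molecule retains even in its lowest vibrational state. With that term included, the calculation has a barrier of 8.5 kcal/mol in electronic energy with zero-point energy above the separated molecules at ωB97M-V/def2-TZVP//B3LYP-D3(BJ)/def2-SVP in the gas phase. Enthalpy comes next, with a barrier of 7.6 kcal/mol in enthalpy above the separated molecules at ωB97M-V/def2-TZVP//B3LYP-D3(BJ)/def2-SVP in the gas phase. Passing to free energy brings a barrier of 21.7 kcal/mol in free energy (harmonic, 1 atm) above the separated molecules at ωB97M-V/def2-TZVP//B3LYP-D3(BJ)/def2-SVP in the gas phase. The treatment of the low modes then gives a barrier of 21.0 kcal/mol in free energy (low modes after Grimme, 1 atm) above the separated molecules at ωB97M-V/def2-TZVP//B3LYP-D3(BJ)/def2-SVP in the gas phase. Changing the standard state brings a barrier of 19.8 kcal/mol in free energy (harmonic, 1 M) above the separated molecules at ωB97M-V/def2-TZVP//B3LYP-D3(BJ)/def2-SVP in the gas phase. Both choices at once leave a barrier of 19.1 kcal/mol in free energy (low modes after Grimme, 1 M) above the separated molecules at ωB97M-V/def2-TZVP//B3LYP-D3(BJ)/def2-SVP in the gas phase.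

The same geometries can also go to other levels. The barrier in electronic energy above the separated molecules in the gas phase, always with the saddle point and the minima on both sides as optimised at B3LYP-D3(BJ)/def2-SVP, comes to 3.5 kcal/mol at B3LYP-D3(BJ)/def2-SVP, 5.8 kcal/mol at B3LYP-D3(BJ)/def2-TZVP, 6.2 kcal/mol at PBE0-D3(BJ)/def2-TZVP, 8.0 kcal/mol at ωB97X-D/6-311+G(d,p) and 7.8 kcal/mol at ωB97M-V/def2-TZVP. Staying with the functional of the geometry, in electronic energy in the gas phase, the change from B3LYP-D3(BJ)/def2-SVP to B3LYP-D3(BJ)/def2-TZVP//B3LYP-D3(BJ)/def2-SVP raises the barrier, counted from the separated molecules, by 2.4 kcal/mol. Turning to another functional, in electronic energy in the gas phase, the change from B3LYP-D3(BJ)/def2-SVP to PBE0-D3(BJ)/def2-TZVP//B3LYP-D3(BJ)/def2-SVP raises the barrier, counted from the separated molecules, by 2.7 kcal/mol. The remaining comparison of this kind runs as follows in the same terms: in electronic energy in the gas phase, the change from B3LYP-D3(BJ)/def2-SVP to ωB97X-D/6-311+G(d,p)//B3LYP-D3(BJ)/def2-SVP raises the barrier, counted from the separated molecules, by 4.5 kcal/mol.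

Solvent models come last. For acetonitrile, going from the gas phase to a conductor-like polarizable continuum model of acetonitrile at B3LYP-D3(BJ)/def2-SVP, in electronic energy, raises the barrier, counted from the separated molecules, by 2.4 kcal/mol, and going from the gas phase to the SMD (solvation model based on density) continuum model of acetonitrile at B3LYP-D3(BJ)/def2-SVP, in electronic energy, raises the barrier, counted from the separated molecules, by 1.6 kcal/mol. For toluene, going from the gas phase to a conductor-like polarizable continuum model of toluene at B3LYP-D3(BJ)/def2-SVP, in electronic energy, raises the barrier, counted from the separated molecules, by 1.2 kcal/mol, and going from the gas phase to the SMD (solvation model based on density) continuum model of toluene at B3LYP-D3(BJ)/def2-SVP, in electronic energy, raises the barrier, counted from the separated molecules, by 1.4 kcal/mol.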